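Bonds to make and break in `CC(C)[C:9](C)=[C:2]=O.CCC[CH:8]=[O:1]>>CCC[C@@H:8]1[C@@:9](C)(C(C)C)[C:2](=O)[O:1]1`: C9-C8 forms, C2-O1 forms, C9-C2 drops to a single bond and C8-O1 drops to a single bond. Nothing is cut outright, because each of those two double bonds survives as a single bond.

The step drawn here, read from left to right, is a [2+2] cycloaddition of a ketene with a carbonyl compound to a beta-lactone.

On the left, `C[C:9](=[C:2]=O)C(C)C` is the ketene. Its C9 end carries a methyl group and an isopropyl group, and C2 is the central carbon of its two cumulated double bonds. The other molecule, `CCC[CH:8]=[O:1]`, is butanal, an unbranched aldehyde: C8 is its carbonyl carbon, bearing a propyl chain and one hydrogen, and O1 is its carbonyl oxygen. Each molecule brings two reacting atoms, one pair from the ketene and one pair from the aldehyde.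

The right side is `CCC[C@H:8]1[O:1][C:2](=O)[C@:9]1(C)C(C)C`, a single molecule with a four-membered lactone ring. In it, O1 is the ring oxygen and C2 is the carbonyl carbon of the lactone. C9 is now a quaternary carbon and C8 a tertiary one. Both are stereocentres in the product, each drawn with a defined configuration, and neither is a stereocentre in the reactants.

Both reaction energies are differences between the separate, relaxed molecules of the two sides, product side less reactant side; everything here is at B3LYP-D3(BJ)/def2-SVP in the gas phase, the geometries and harmonic frequencies too; throughout this class two molecules become one; each species counts as an ideal gas at 1 atm, 298.15 K. This step's reaction energy: -34.4 kcal/mol in electronic energy, -15.4 kcal/mol in free energy; the correction is +19.0 kcal/mol. +15.4 kcal/mol is the entropy term by itself: two freely moving molecules have become one, which trades translation and rotation for vibration; zero-point energy and thermal enthalpy make up the other +3.6 kcal/mol of the correction. Across all classes, over 22,021 computed steps in which two molecules become one (none larger than 28 non-hydrogen atoms), the correction has a median of +18.1 kcal/mol, and four in five lie between +16.1 kcal/mol and +19.7 kcal/mol; where no class is known, add 18.1 kcal/mol to the electronic reaction energy and keep a margin of 2.0 kcal/mol. That count is mostly of cycloadditions, though, and a whole class of any kind can lie outside its margin, often at about 15 kcal/mol. +18.2 kcal/mol is the median correction of 383 counted steps of this one class; four in five of them lie from +17.1 kcal/mol to +19.0 kcal/mol; the step told here stands at the upper end of that range. To estimate the reaction energy in free energy of a further step of this class, add 18.2 kcal/mol to its electronic reaction energy and allow 1.1 kcal/mol, as far as that range reaches from the median; what the margin covers is the correction's spread, not the error of a reaction energy. The coarser rule, worked on this step, gives -16.3 kcal/mol where the calculation has -15.4 kcal/mol: 0.9 kcal/mol apart, inside the coarser rule's margin of 2.0 kcal/mol. The class's rule, worked likewise: -34.4 kcal/mol plus 18.2 kcal/mol gives -16.2 kcal/mol, 0.8 kcal/mol from the computed -15.4 kcal/mol, inside the class's margin of 1.1 kcal/mol; here the class's rule comes nearer.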